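A: The forecaster could see the two drawn structures, the list of changing bonds, the level and the medium. No number of the calculation was in view. The reactant is `CC(C)[CH:3](C)[C-:5]=[NH2+:9]` and the product is `CC(C)/[C:3](C)=[CH:5]/[NH2:9]`.

B: What do the drawings alone say?

A: In the reactant H3 sits on C3, which also bears a methyl group and an isopropyl group. C5 carries a formal negative charge and N9 a formal positive one. C3-H3 breaks and C5-H3 forms. C3-C5 rises to a double bond, and N9-C5 drops to a single bond. The product is one molecule, and the reacting atoms C3, C5 and H3 make a ring of three atoms at the saddle point.

B: How did the forecaster get from there to a barrier?

A: The forecaster reasoned that the reactant is an aminocarbene whose nitrogen lone pair fills the empty orbital at C5. It reasoned that the migrating hydrogen would have to displace that donation, so the barrier should be pushed up. The forecaster thought the two alkyl groups on C3 would help somewhat by stabilising positive character there.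

B: And the geometry?

A: The forecaster judged that the product should lie far below the reactant. It expected a saddle point with C3-H3 only moderately stretched and C5-H3 still long. The forecaster concluded that the transition state would be early.

B: Now the saddle point. Where does H3 stand between the two carbons?

A: The calculation gives C5-H3 at 1.21 Å and C3-H3 at 1.47 Å at the transition state.

B: Lengths are one measure. What do bond orders mean in this case?

A: On that convention: the bond orders are of Wiberg's kind, in the IAO basis and the charges are IAO charges, at B3LYP-D3(BJ)/def2-SVP on the data set's geometries. The calculation then gives a bond order of 0.59 for C5-H3 at the transition state and a bond order of 0.31 for C3-H3.

B: How far has each of the two come?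

A: On each bond's share: C5-H3 has made 62% of its change in bond order, and C3-H3 has made 67% of its change in bond order. On the pair: at the transition state, C3-H3 and C5-H3 are about equally far along.

B: And the two bonds that only change order?

A: The calculation shows a bond order of 1.41 for C3-C5 at the transition state and a bond order of 1.23 for N9-C5.

B: Before any energy, state the convention.

A: For the energies, the level is B3LYP-D3/TZVP in the gas phase and the energies are given in electronic energy, unless something else is named; a barrier is counted from the reactant as the data set optimised it on its own. The saddle point and the energies, at B3LYP-D3/TZVP, come from the RGD1 data set, which assigned the saddle point to this reaction with a trained classifier and reports no path followed from it at a DFT level; ours, on the data set's geometries, are the bond orders and charges, at B3LYP-D3(BJ)/def2-SVP.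

B: How high is the barrier?

A: The calculation gives a barrier in electronic energy at B3LYP-D3/TZVP in the gas phase (above the reactant as the data set optimised it on its own) that comes to 66.1 kcal/mol.

B: And the two sides against each other?

A: The calculation gives a reaction energy in electronic energy at B3LYP-D3/TZVP in the gas phase (between the molecules of the two sides, each as the data set optimised it on its own) that comes to -34.0 kcal/mol. For the back reaction it gives a reverse barrier in electronic energy at B3LYP-D3/TZVP in the gas phase (above the product as the data set optimised it on its own) that comes to 100.1 kcal/mol.

B: Then item by item. The barrier?

A: On the barrier: the blind forecast of 27.0 kcal/mol for the barrier in electronic energy at B3LYP-D3/TZVP in the gas phase (above the reactant as the data set optimised it on its own) came out 39.1 kcal/mol too low.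

B: The forming bond?

A: On C5-H3: the blind forecast of 1.45 Å for C5-H3 at the transition state came out 0.24 Å too long.

B: The breaking bond?

A: On C3-H3: the forecast of 1.30 Å for C3-H3 came out 0.17 Å too short.

B: And the position of the saddle point?

A: On the position: the blind forecast that the transition state would be early does not hold: the transition state is late.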